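Which bonds have to be made and broken in `C[C:1]([CH:5]=[CH2:2])=[CH2:7].COC(=O)C[CH:3]=[O:9]>>COC(=O)C[C@H:3]1[CH2:7][C:1](C)=[CH:5][CH2:2][O:9]1`? Two bonds form, C7-C3 and C2-O9. They tie the two ends of the diene chain, C7 and C2, to the carbonyl carbon C3 and its oxygen O9. C3-O9 drops to a single bond, and so do C7-C1 and C5-C2, while C1-C5 rises to a double bond. The drawn product holds a ring of six atoms, running from O9 through C2, C5, C1 and C7 to C3, with the methyl group on C1 and the ester side chain on C3.

As drawn, from left to right, this step is a hetero-Diels-Alder reaction of a diene with a heterodienophile.

What shape does the path pass through? In the calculation, the reacting atoms at the saddle point form a ring of six atoms, and the transition state is exo. This saddle point and the minima on both sides were optimised at B3LYP-D3(BJ)/def2-SVP, and every other level is a single point on those geometries.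

How high is the barrier, and how far does the number differ from level to level? The level is B3LYP-D3(BJ)/def2-SVP in the gas phase, the energies are given in electronic energy and a barrier is counted from the separated molecules, unless something else is named. The optimised structures carry a barrier of 16.5 kcal/mol in electronic energy above the separated molecules at B3LYP-D3(BJ)/def2-SVP in the gas phase. The first single point, with the dispersion term taken away, gives a barrier of 24.4 kcal/mol in electronic energy above the separated molecules at B3LYP/def2-SVP//B3LYP-D3(BJ)/def2-SVP in the gas phase. With that term kept and the basis set changed, the next one gives a barrier of 21.5 kcal/mol in electronic energy above the separated molecules at B3LYP-D3(BJ)/def2-TZVP//B3LYP-D3(BJ)/def2-SVP in the gas phase. The last single point comes out at a barrier of 23.3 kcal/mol in electronic energy above the separated molecules at ωB97M-V/def2-TZVP//B3LYP-D3(BJ)/def2-SVP in the gas phase.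

What separates the two ends of the path? The optimised minima carry a -29.9 kcal/mol reaction energy in electronic energy between the separate, relaxed molecules of the two sides at B3LYP-D3(BJ)/def2-SVP in the gas phase. The first single point gives a -20.2 kcal/mol reaction energy in electronic energy between the separate, relaxed molecules of the two sides at B3LYP/def2-SVP//B3LYP-D3(BJ)/def2-SVP in the gas phase. The next one gives a -21.0 kcal/mol reaction energy in electronic energy between the separate, relaxed molecules of the two sides at B3LYP-D3(BJ)/def2-TZVP//B3LYP-D3(BJ)/def2-SVP in the gas phase. The last one comes out at a -28.3 kcal/mol reaction energy in electronic energy between the separate, relaxed molecules of the two sides at ωB97M-V/def2-TZVP//B3LYP-D3(BJ)/def2-SVP in the gas phase.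

How large is each difference in the barrier, set against the level of the geometry? For the dispersion term, at B3LYP-D3(BJ)/def2-SVP, in electronic energy, the D3(BJ) dispersion term lowers the barrier, counted from the separated molecules, by 7.9 kcal/mol. For the next single point, with B3LYP-D3(BJ)/def2-SVP as the reference, B3LYP-D3(BJ)/def2-TZVP//B3LYP-D3(BJ)/def2-SVP gives a barrier, counted from the separated molecules, that is 5.0 kcal/mol higher, in electronic energy in the gas phase. And for the last one, with B3LYP-D3(BJ)/def2-SVP as the reference, ωB97M-V/def2-TZVP//B3LYP-D3(BJ)/def2-SVP gives a barrier, counted from the separated molecules, that is 6.8 kcal/mol higher, in electronic energy in the gas phase.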